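Student: For this step, `CS(=O)(=O)[C:6](C)=[CH2:4].C[C:3](=[O:2])[O:8][OH:5]>>CS(=O)(=O)[C@:6]1(C)[CH2:4][O:5]1.C[C:3]([OH:2])=[O:8]`, how far along its path does the saddle point lie, and how does that compare with other steps of its kind?

Tutor: Three bonds have to be made and two broken: C4-O5, C6-O5 and H5-O2 form, and O5-H5 and O5-O8 break. As drawn, from left to right, this step is an epoxidation of an alkene by a peracid (the Prilezhaev reaction).

Let us take the two starting molecules in turn. The alkene is `CS(=O)(=O)[C:6](C)=[CH2:4]`. Its double bond joins C4 and C6. C4 is a methylene end, carrying two hydrogens. C6 carries no hydrogen: it bears a methyl group and a methylsulfonyl group, attached through sulfur, and that sulfur holds two oxygens and a second methyl group. Both substituents of the alkene stand on C6.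

The peracid is `C[C:3](=[O:2])[O:8][OH:5]`. Read it from the left: a methyl group on C3, C3 doubly bonded to O2 and singly bonded to O8, O8 bonded to O5, and O5 bonded to H5. O2 and H5 are the two ends of the chain O2, C3, O8, O5, H5.

Now follow the atoms. O5 gives up its bonds to O8 and H5 and takes up new bonds to C4 and C6. That closes `CS(=O)(=O)[C@:6]1(C)[CH2:4][O:5]1`, an epoxide with a three-membered ring of C4, C6 and O5. C4-C6 drops to a single bond. C6 keeps its methyl group and its methylsulfonyl group, and it now carries four different groups, drawn with a defined configuration.

H5 moves from O5 to O2. What remains of the peracid is `C[C:3]([OH:2])=[O:8]`, acetic acid. In it O2 carries the former H5, C3-O2 drops to a single bond, and O8-C3 rises to a double bond. C3 keeps its methyl group throughout. The two oxygens on C3 have traded roles: the carbonyl oxygen of the peracid is the hydroxyl oxygen of the acid, and the other way round.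

At B3LYP-D3(BJ)/def2-SVP in the gas phase: electronic energies, counted from the complex of the two partners; a bond's progress is the share made of its change in Wiberg bond order between the path's two ends. The barrier comes to 20.8 kcal/mol, the reaction energy to -55.1 kcal/mol. The saddle point in numbers: C4-O5 2.04 Å (bond order 0.34), C6-O5 2.03 Å (bond order 0.31), H5-O2 1.55 Å (bond order 0.19), O5-H5 1.03 Å (bond order 0.67) and O5-O8 1.86 Å (bond order 0.50). The 120 steps of its class, computed alike, have a median of 28% for how far the several forming and breaking bonds have come at the saddle point, and eight of ten lie between 23% and 32%; here it is 31% on the mean: this step lies at the upper edge of that span, within a point of its end. Up to a reaction energy of -52.6 kcal/mol, their median, these steps make up the more downhill half, with saddle points at a median of 27%; the other half at 29%: in this class the bonds have come less far at the saddle points of the more downhill steps; this step is of the more downhill half. Three classes computed alike, in the order of their median reaction energies, each with that median and with the median of how far the bonds have come at its saddle points: this step's class, 120 steps: -52.6 kcal/mol, 28%; a Claisen-type [3,3]-sigmatropic rearrangement of an allyl vinyl or allyl aryl ether, sulfide or amine, 2,117 steps: -16.3 kcal/mol, 44%; a [2+2] cycloreversion of a beta-lactone to a ketene and a carbonyl compound, 143 steps: +25.4 kcal/mol, 62%. In this step's class the bonds have come within 5 points of the class's median in eight of ten or more of the steps: so much to allow for on a next step of the class; less far the more downhill that next step is.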